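The forecaster thought of the weak nitrogen-nitrogen double bond on seeing this step: `C/[N:9]=[N+:2](\C)[N-:6]c1ccc(F)cc1.[CH:1]#[CH:7]>>C[N:9]1[N:2](C)[N:6](c2ccc(F)cc2)[CH:7]=[CH:1]1`.

The step drawn here, read from left to right, is a 1,3-dipolar cycloaddition of an azimine to an alkyne.

Partner A is `C/[N:9]=[N+:2](\C)[N-:6]c1ccc(F)cc1`, which bears N2, N6 and N9, and partner B is `[CH:1]#[CH:7]`, which bears C1 and C7. In partner A the chain runs from N9 through N2 to N6. N9 carries a methyl group, N2 carries a methyl group and the formal positive charge, and N6 carries the formal negative charge and the para-fluorophenyl group. Partner B carries only its two hydrogens, so C1 and C7 are alike as drawn.

Which bonds must change? N9-C1 forms and N6-C7 forms, and these two new bonds close a ring of five atoms, three nitrogens and two carbons. N2 stays in the ring between N9 and N6 and takes no new bond. N9-N2 drops to a single bond. C1-C7, a triple bond in partner B, is drawn as a double bond in the ring. In the drawn product every nitrogen carries three single bonds.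

How high should the barrier be? The forecaster reasoned that the weak bond in partner A would cost little to break, while two new carbon-nitrogen sigma bonds would be gained, and it mistakenly counted a carbon-carbon pi bond as gained too, though the alkyne in fact loses one. It argued that an all-nitrogen dipole should be reactive, and it reasoned its way from there to a figure for the barrier.

Where should the transition state lie? The forecaster reasoned that a strongly exothermic step should have its transition state on the early side, with long forming bonds.

Should the two ends of the dipole behave alike? The forecaster reasoned that the para-fluorophenyl group on N6 would spread part of the negative charge into its ring, while N9 with its methyl group would keep its lone-pair density more localised. It expected N9-C1 to be the shorter of the two forming bonds, and it thought the gap should stay small since a symmetric alkyne would offer no substituent to steer it.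

Now the calculation, and the height of the climb. Unless something else is named, an energy here is an electronic energy at ωB97M-V/def2-TZVP on geometries from B3LYP-D3(BJ)/def2-SVP in the gas phase, and a barrier is counted from the separated molecules. A preliminary figure is a barrier in electronic energy above the separated molecules at B3LYP-D3(BJ)/def2-SVP in the gas phase that comes to 13.2 kcal/mol. The calculation then gives a barrier in electronic energy above the separated molecules at ωB97M-V/def2-TZVP//B3LYP-D3(BJ)/def2-SVP in the gas phase that comes to 16.6 kcal/mol. The blind forecast of 13.0 kcal/mol for the barrier in electronic energy above the separated molecules at ωB97M-V/def2-TZVP//B3LYP-D3(BJ)/def2-SVP in the gas phase came out 3.6 kcal/mol too low. The step as a whole comes with a -56.9 kcal/mol reaction energy in electronic energy between the separate, relaxed molecules of the two sides at ωB97M-V/def2-TZVP//B3LYP-D3(BJ)/def2-SVP in the gas phase.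

What goes into the climb? Both molecules have to change shape on the way to the saddle point. The electronic distortion energy of partner A at B3LYP-D3(BJ)/def2-SVP in the gas phase, 15.3 kcal/mol, is larger than that of partner B, 9.5 kcal/mol. Against that cost stands an electronic interaction energy of -11.7 kcal/mol between the two distorted partners at the transition state at B3LYP-D3(BJ)/def2-SVP in the gas phase.

What does the saddle point look like? The calculation locates one with a single imaginary frequency of 454i cm-1, and along the path the bonds change in one stage. At the end that bears the methyl group, the optimised structure has N9-C1 measuring 2.03 Å at the transition state. The forecast of 2.22 Å for N9-C1 came out 0.19 Å too long. At the other end of the dipole stands N6-C7 measuring 2.24 Å. The forecast of 2.32 Å for N6-C7 came out 0.08 Å too long, which counts as a hit. The path closes with N9-C1 measuring 1.40 Å at the product end of the path and N6-C7 measuring 1.44 Å. N9-C1 makes up 56% of the stretching of the two forming bonds in the imaginary mode, and N6-C7 makes up 44% of the stretching of the two forming bonds in the imaginary mode.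

How much charge has moved? The charges are IAO charges and the bond orders are of Wiberg's kind, in the IAO basis, at B3LYP-D3(BJ)/def2-SVP. The two nitrogen ends start with N9 with a charge of -0.31 e at the reactant end of the path and N6 with a charge of -0.30 e. The saddle point has N9 with a charge of -0.22 e at the transition state and N6 with a charge of -0.23 e. Between the two molecules, partner A has given up 0.05 e of charge at the transition state, and partner B has taken up 0.05 e of charge at the transition state.

How far have the bonds come? The two new bonds show N9-C1 with a bond order of 0.40 at the transition state and N6-C7 with a bond order of 0.30. The bonds already present in the partners show N9-N2 with a bond order of 1.27, N2-N6 with a bond order of 1.28 and C1-C7 with a bond order of 2.52. N9-C1 stands at 35% of its change in bond order, and N6-C7 stands at 29% of its change in bond order. On average the two forming bonds stand at 32% of their change in bond order. Concerning the position of the saddle point on the path, the blind forecast that the transition state would be early holds: the transition state is early.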